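`C[C:9]1=[C:1](C)[C@@H:4](O)[C:3]1=O`

Methyl groups sit on C9 and C1, a hydroxyl group and a hydrogen sit on C4, and a ketone oxygen sits on C3 in the reaction `C[C:9]1=[C:1](C)[C@@H:4](O)[C:3]1=O>>C[C:9](=[C:3]=O)/[C:1](C)=[CH:4]/O`. A class means here the same pattern of bonds that form, break or change their order, between the same elements; its members are steps of two public data sets, computed anew.

The reactant is a cyclobutenone: a four-membered carbocycle of C9, C1, C4 and C3, in which C9 and C1 share the carbon-carbon double bond of the ring and C3 is the carbonyl carbon. C4 is the one saturated ring carbon and the one stereocentre, and it lies between C1 and C3. The ring neighbours of C3 are C9 and C4, and C3 bears no hydrogen. Neither C9 nor C1 bears a hydrogen. C4-C3 breaks and the ring opens. C4-C1 rises to a double bond, C1-C9 drops to a single bond, and C3-C9 rises to a double bond. No new bond joins two atoms that were unbonded in the reactant, no hydrogen moves, and neither oxygen's bond to carbon changes. At the saddle point the reacting atoms form a ring of four atoms. The product is an open-chain ketene: C3 now has double bonds to C9 and to its oxygen. C4 is no longer a stereocentre; it bears its hydrogen and its hydroxyl group on the new double bond to C1, with the hydroxyl group trans to C9 as drawn.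

Gas phase, electronic energies, barriers from the minimum at the reactant end of the path; the geometries come from B3LYP-D3(BJ)/def2-SVP. This step's barrier reads 27.3 kcal/mol at M06-2X/def2-TZVP and 28.2 kcal/mol at ωB97M-V/def2-TZVP, a move by +0.9 kcal/mol. Its class, 40 steps computed alike, has a median of +0.7 kcal/mol for that change, with eight of ten from 0.0 kcal/mol to +1.0 kcal/mol: this step lies inside that span. A next step of this class computed alike: its barrier at M06-2X/def2-TZVP plus the class's median, give or take 0.7 kcal/mol, is what to expect at ωB97M-V/def2-TZVP: it held in eight of ten or more of these steps. For this step too the sum came within the allowance: 28.0 kcal/mol, 0.2 kcal/mol from its barrier at ωB97M-V/def2-TZVP; without the median added the miss is 0.9 kcal/mol; this step is itself among the 40 steps counted.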